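The bonds to be made in `c1ccc([CH:3]=[N+:7]=[N-:8])cc1.FC(F)(F)[C:6]#[N:9]>>FC(F)(F)[C:6]1=[N:9][N:8]=[N:7][C@@H:3]1c1ccccc1` are C3-C6 and N8-N9, and no pair of atoms bonded on the left side stands apart on the right. As drawn, from left to right, this step is a 1,3-dipolar cycloaddition of a diazo compound to a nitrile. On the left stand two molecules. The diazo compound is phenyldiazomethane, `[N-:8]=[N+:7]=[CH:3]c1ccccc1`: C3 carries one hydrogen and a phenyl ring and is doubly bonded to N7, which is doubly bonded to the terminal N8. As drawn, N7 bears a formal positive charge and N8 a formal negative charge. The nitrile is trifluoroacetonitrile, `[N:9]#[C:6]C(F)(F)F`: C6 carries a trifluoromethyl group and is triply bonded to the terminal N9. On the right stands one molecule, `FC(F)(F)[C:6]1=[N:9][N:8]=[N:7][C@@H:3]1c1ccccc1`, with no formal charges, built on a five-membered ring of C3, C6, N9, N8 and N7. The new bond C3-C6 joins the carbon of the diazo compound to the nitrile carbon, and the new bond N8-N9 joins the terminal nitrogen of the diazo group to the nitrile nitrogen. C3-N7 drops to a single bond. C6-N9, triple in the nitrile, is a double bond in the ring, and the ring also has a double bond between N7 and N8. In the product the phenyl ring and the trifluoromethyl group stand on adjacent ring atoms, C3 and C6. C3 is bonded to four different substituents, namely hydrogen, the phenyl ring, N7 and C6, and the product is drawn with one configuration at that centre. By reaction energy is meant the difference between the separate, relaxed molecules of the two sides; one set of geometries, optimised at B3LYP-D3(BJ)/def2-SVP, serves both levels; all energies are electronic energies in the gas phase. From M06-2X/def2-TZVP to ωB97M-V/def2-TZVP this step's reaction energy goes from -14.1 kcal/mol to -19.4 kcal/mol, a shift of -5.3 kcal/mol. For this class (63 counted steps), the median shift is -4.5 kcal/mol, with eight of ten between -5.3 kcal/mol and -3.9 kcal/mol; this step, one of those counted, lies at the lower end of that span. Given a further step of the class, the class's rule gives its reaction energy at ωB97M-V/def2-TZVP as the one at M06-2X/def2-TZVP less 4.5 kcal/mol, allowing 0.8 kcal/mol, that span's farthest reach from its median; the margin tells how well the one level can stand in for the other in this class, not how accurate either is. Applied to this step, the rule turns -14.1 kcal/mol into -18.6 kcal/mol (less 4.5 kcal/mol); the calculation at ωB97M-V/def2-TZVP has -19.4 kcal/mol; the difference, 0.8 kcal/mol, is inside the margin.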